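The ring to sketch is the one the reacting atoms form at the saddle point of `C[N:4]=[N+:8]=[N-:2].COC(=O)[C:3](CO)=[CH2:7]>>COC(=O)[C@:3]1(CO)[N:2]=[N:8][N:4](C)[CH2:7]1`: five atoms, going round N4, N8, N2, C3, C7 and back to N4. Three of them come from the azide and two from the alkene. Take the azide as drawn. It is a chain of three nitrogens: N4 carries the methyl group, N8 in the middle carries the formal plus charge, and N2 at the end carries the formal minus charge. Now the alkene. C7 is a methylene end with two hydrogens, and C3 is the other carbon of the double bond, carrying the methyl ester group and the hydroxymethyl group. Neither of those two groups has an atom in the ring, and each is drawn the same on both sides of the arrow.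

So the two ends of the nitrogen chain pair with the two carbons of the double bond: N4 with C7, N2 with C3. Two bonds form, N4-C7 and N2-C3. C7-C3 drops to a single bond, and N4-N8 drops to a single bond. N8-N2 is drawn as a double bond on both sides of the arrow. The product is a five-membered ring of three nitrogens and two carbons, with N4 still bearing its methyl group and no formal charge anywhere. C3 now has four different neighbours, N2, C7, the ester carbon and the hydroxymethyl carbon, and the product is drawn with one defined configuration there. At the transition state the ester carbonyl group is s-cis to the reacting C7-C3 double bond. How high is the saddle point of this step?

Energies are electronic, at B3LYP-D3(BJ)/def2-SVP; the barrier is counted from the complex of the two partners; each number in a solvent rests on single points at the gas-phase geometries and is set against the gas phase; 0.5 kcal/mol or less counts as about the same. For this step the calculation gives a barrier of 17.8 kcal/mol in the gas phase. In acetonitrile the conductor-like model lowers the barrier by 1.4 kcal/mol and SMD lowers it by 1.8 kcal/mol. In toluene the conductor-like model lowers the barrier by 0.7 kcal/mol and SMD lowers it by 1.4 kcal/mol. Acetonitrile leaves the barrier 0.7 kcal/mol below where toluene leaves it, both in the conductor-like model. By charge is meant the IAO charge. The labelled atoms are the three nitrogens N4, N8 and N2 of the azide and the two alkene carbons C3 and C7, and at them N4-C7 and N2-C3 form, N4-N8 and C7-C3 drop to a single bond, and N8-N2 is a double bond as drawn on both sides. At the transition state the labelled atoms bear 0.30 e less charge, signs aside, than at the reactant end of the path. Of every 100 steps computed alike whose labelled atoms bear over 0.10 e less charge, signs aside, at the transition state, acetonitrile in the conductor-like model lowers the barrier in 30, leaves it about the same in 35 and raises it in 35: this step is one of the 30 with the lower barrier; in SMD acetonitrile lowers this step's barrier.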